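`C[C:2](C(F)(F)F)=[CH2:3].O=[N+]([O-])c1cccc([C:5](=[O:4])[O:1][OH:9])c1`

In the alkene, C2 carries a methyl group and a trifluoromethyl group, and C3 is a methylene end. In the peracid, O9 stands at the end of the peroxy chain, bonded to O1 and H9, and O1 sits on C5, which also bears O4 and a ring with a nitro group in the meta position. The reaction as drawn is `C[C:2](C(F)(F)F)=[CH2:3].O=[N+]([O-])c1cccc([C:5](=[O:4])[O:1][OH:9])c1>>C[C@@:2]1(C(F)(F)F)[CH2:3][O:9]1.O=[N+]([O-])c1cccc([C:5]([OH:4])=[O:1])c1`. As drawn, from left to right, this step is an epoxidation of an alkene by a peracid (the Prilezhaev reaction). C3-O9 and C2-O9 form, while O9-O1 and O9-H9 break and H9-O4 forms. In the drawing, C3-C2 drops to a single bond, O1-C5 rises to a double bond and C5-O4 drops to a single bond. The drawn oxygen product holds a three-membered ring, and the peracid leaves as the carboxylic acid.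

The forecaster reasoned that the nucleophilicity of the alkene would control the barrier. The forecaster thought the trifluoromethyl group would outweigh the methyl group and leave the alkene electron-poor. That should raise the barrier against an ordinary alkyl-substituted alkene. The meta nitro group should pull the barrier partly back down, since it should make the peracid more electrophilic. The forecaster reasoned that the step would be strongly downhill, since a weak oxygen-oxygen bond and a carbon-carbon pi bond would give way to two strong carbon-oxygen sigma bonds and a good oxygen-hydrogen bond.

The level is ωB97M-V/def2-TZVP//B3LYP-D3(BJ)/def2-SVP in the gas phase and the energies are given in electronic energy, unless something else is named; a barrier is counted from the separated molecules. For this saddle point the calculation gives a 24.7 kcal/mol barrier in electronic energy above the separated molecules at ωB97M-V/def2-TZVP//B3LYP-D3(BJ)/def2-SVP in the gas phase. The blind forecast of 19.0 kcal/mol for the barrier in electronic energy above the separated molecules at ωB97M-V/def2-TZVP//B3LYP-D3(BJ)/def2-SVP in the gas phase was 5.7 kcal/mol too low.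

The two partners also form a complex, and the reactant end of the path is a minimum of its own. Counted from the complex of the two partners the barrier in electronic energy at B3LYP-D3(BJ)/def2-SVP in the gas phase is 7.8 kcal/mol higher than counted from the separated molecules. The depth of the complex is no sharp number here: in a double-zeta basis close partners borrow each other's basis functions, and that lowers both the complex and the transition state by a few kcal/mol against the separated molecules. The saddle point then stands at a 29.8 kcal/mol barrier in electronic energy above the complex of the two partners at ωB97M-V/def2-TZVP//B3LYP-D3(BJ)/def2-SVP in the gas phase.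

The next comparison leaves every structure untouched and changes only the method of the energy. With the saddle point and the minima on both sides kept as optimised at B3LYP-D3(BJ)/def2-SVP, the barrier in electronic energy above the separated molecules in the gas phase comes to 13.6 kcal/mol at B3LYP-D3(BJ)/def2-SVP, 11.7 kcal/mol at B3LYP-D3(BJ)/6-31G(d), 27.2 kcal/mol at M06-2X/6-311+G(d,p) and 24.7 kcal/mol at ωB97M-V/def2-TZVP. Set against B3LYP-D3(BJ)/def2-SVP, B3LYP-D3(BJ)/6-31G(d)//B3LYP-D3(BJ)/def2-SVP lowers the barrier, counted from the separated molecules, by 1.9 kcal/mol, both in electronic energy in the gas phase. Set against B3LYP-D3(BJ)/def2-SVP, M06-2X/6-311+G(d,p)//B3LYP-D3(BJ)/def2-SVP raises the barrier, counted from the separated molecules, by 13.6 kcal/mol, both in electronic energy in the gas phase.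

What remains is where the step leads. The path shows a -54.3 kcal/mol reaction energy in electronic energy between the minima at the two ends of the path at ωB97M-V/def2-TZVP//B3LYP-D3(BJ)/def2-SVP in the gas phase. The same path also shows a -54.6 kcal/mol reaction energy in electronic energy between the minima at the two ends of the path at B3LYP-D3(BJ)/def2-SVP in the gas phase. The two sides show a -51.3 kcal/mol reaction energy in electronic energy between the separate, relaxed molecules of the two sides at ωB97M-V/def2-TZVP//B3LYP-D3(BJ)/def2-SVP in the gas phase. The blind forecast of -50.0 kcal/mol for the reaction energy in electronic energy between the separate, relaxed molecules of the two sides at ωB97M-V/def2-TZVP//B3LYP-D3(BJ)/def2-SVP in the gas phase was 1.3 kcal/mol too high, which counts as a hit.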